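`[CH:4]#[N+:5][O-:7].CCS(=O)(=O)[C:2]#[N:3]`

Five reacting atoms form a ring at the transition state: C4, N5 and O7 from one partner, C2 and N3 from the other. The step as drawn is `[CH:4]#[N+:5][O-:7].CCS(=O)(=O)[C:2]#[N:3]>>CCS(=O)(=O)[c:2]1[o:7][n:5][cH:4][n:3]1`. As drawn, from left to right, this step is a 1,3-dipolar cycloaddition of a nitrile oxide to a nitrile.

In `[CH:4]#[N+:5][O-:7]`, C4 carries a hydrogen and is triply bonded to N5, and N5 in turn bears O7, with a formal positive charge on N5 and a formal negative charge on O7. In `CCS(=O)(=O)[C:2]#[N:3]`, C2 is triply bonded to N3 and carries the sulfonyl group, whose sulfur bears two oxygens and an ethyl group. The product `CCS(=O)(=O)[c:2]1[n:3][cH:4][n:5][o:7]1` holds a ring of five members. That ring runs from O7 through N5, C4, N3 and C2 back to O7. Two bonds form, C4-N3 and O7-C2. No bond breaks as drawn: C4-N5, N5-O7 and N3-C2 remain as bonds of the new ring, the sulfonyl group stays on C2 and the hydrogen stays on C4.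

Two matters remain open, the place of the saddle point and the sequence of the two new bonds, and both are taken up on the way from the reactant end. Throughout, energies are given in electronic energy at B3LYP-D3(BJ)/def2-SVP in the gas phase, unless something else is named, and a barrier is counted from the complex of the two partners. In the same way, the bond orders are of Wiberg's kind, in the IAO basis.

Where does the transition state lie? The transition state lies at 30% of the stretch of the path in which the bonds change. The two distances to look at are those of C4-N3 and O7-C2: at 30% of the stretch of the path in which the bonds change the electronic energy at B3LYP-D3(BJ)/def2-SVP in the gas phase is 15.5 kcal/mol above the complex of the two partners, with C4-N3 at 2.04 Å (bond order 0.32), O7-C2 at 2.26 Å (0.21). For the climb to that saddle point, the calculation finds a barrier of 15.5 kcal/mol in electronic energy above the complex of the two partners at B3LYP-D3(BJ)/def2-SVP in the gas phase. Beside it stands a barrier of 18.3 kcal/mol in electronic energy above the complex of the two partners at ωB97M-V/def2-TZVP//B3LYP-D3(BJ)/def2-SVP in the gas phase.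

How far have the bond changes come at the transition state? Judged by how far the bond changes have come at the transition state, 22% on average (under 40% early, over 60% late), the transition state is early; the per cent of the stretch says where it lies on the way, which is another measure.

Do the two new bonds change together or one after the other? Along the path C4-N3 changes before O7-C2. Taken bond by bond, C4-N3 is half changed at 46% of the stretch of the path in which the bonds change, and O7-C2 is half changed at 65% of that stretch. The path has a single stage.

Then look again at C4-N3 and O7-C2: at 98% of the stretch of the path in which the bonds change the electronic energy at B3LYP-D3(BJ)/def2-SVP in the gas phase is 40.0 kcal/mol below the complex of the two partners, with C4-N3 at 1.39 Å (bond order 1.20), O7-C2 at 1.47 Å (1.03). At 98% of that stretch the path is not yet at its end: the energy there lies 9.0 kcal/mol above the minimum at the product end of the path. The whole step has a reaction energy in electronic energy between the minima at the two ends of the path at B3LYP-D3(BJ)/def2-SVP in the gas phase that comes to -49.0 kcal/mol.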